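I look at the ring as drawn: `CCC[C:1]1=[CH:7][CH2:6][O:8][S@@:2](=O)[CH2:3]1`. Six ring atoms: C1, C7, C6, O8, S2, C3. C1 carries the propyl chain and has a double bond to C7. C7 carries one hydrogen. C6 is a methylene bonded to the ring oxygen O8. S2 stands between O8 and C3 and carries one further oxygen outside the ring. C3 is a methylene that closes the ring back to C1.

Now the change as drawn: `CCC[C:1]1=[CH:7][CH2:6][O:8][S@@:2](=O)[CH2:3]1>>CCC[C:1]([CH:7]=[CH2:6])=[CH2:3].O=[S:2]=[O:8]`. Two bonds break: C3-S2 and C6-O8. C1-C7 drops to a single bond. C3-C1 rises to a double bond. C7-C6 rises to a double bond. O8-S2 rises to a double bond. That leaves the diene `C=CC(=C)CCC` and sulfur dioxide, `O=S=O`.

Where is the fork? The drawn bonds show none. Both paths start from one reactant, break the same two bonds and end in the same two molecules. The paths differ by name. At the transition state the reacting atoms form a ring of six atoms, and that ring is endo on one path and exo on the other.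

I follow a forecaster who worked from the drawings alone. The forecaster reasoned that the two barriers would differ only through the two transition states. The forecaster pictured the outer oxygen on S2 over the developing diene in the endo arrangement. It reasoned that the lone pairs and the polar sulfur-oxygen bond of the leaving fragment would attract that diene. The forecaster assumed that the exo arrangement would give up this contact. The forecaster judged that the propyl group on C1 would leave this contact alone in both arrangements. The forecaster expected that the endo path would have the lower barrier. It expected a gap typical of such an attractive contact.

What follows is electronic energy at ωB97M-V/def2-TZVP on geometries from B3LYP-D3(BJ)/def2-SVP in the gas phase wherever nothing else is named, with each barrier counted from the reactant at its lowest located minimum. The blind forecast that the endo path would have the lower barrier holds: the barrier in electronic energy above the reactant at its lowest located minimum at ωB97M-V/def2-TZVP//B3LYP-D3(BJ)/def2-SVP in the gas phase on the exo path, 24.8 kcal/mol, is higher than that on the endo path, 23.6 kcal/mol. On the size of the gap, the blind forecast of 1.5 kcal/mol for the gap by which the endo path would lie below the other, both barriers taken in electronic energy above the reactant at its lowest located minimum at ωB97M-V/def2-TZVP//B3LYP-D3(BJ)/def2-SVP in the gas phase, came out 0.3 kcal/mol too large, which counts as a hit.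

Time for the verdict on the pair. The endo path is favoured over the exo path, of the paths computed, and the barrier in electronic energy above the reactant at its lowest located minimum at ωB97M-V/def2-TZVP//B3LYP-D3(BJ)/def2-SVP in the gas phase of the endo path lies 1.2 kcal/mol below that of the exo path. The levels tried are split: only part of them names the same path as this one.

Now I walk each path to its saddle point, watching the two breaking bonds. Bond orders are Wiberg bond orders in the IAO basis and charges are IAO charges, at B3LYP-D3(BJ)/def2-SVP. The endo saddle point shows 2.21 Å for C3-S2 and 2.00 Å for C6-O8 at the endo transition state. The exo saddle point shows 2.27 Å for C3-S2 and 2.00 Å for C6-O8 at the exo transition state. Set side by side, one of the two bonds stands apart. C3-S2 at the endo transition state, 2.21 Å, is shorter than that bond at the exo transition state, 2.27 Å. I check the remaining points of comparison. The two paths are about the same in the C6-O8 distance, the charge on C3, the charge on C6, the charge on O8 and the charge on S2, all at the transition state. Where on the path do these saddle points stand? The transition state is central in both paths.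

Now the far end of both paths, where the same two molecules appear. The reaction energy in electronic energy between the separate, relaxed molecules of the two sides at ωB97M-V/def2-TZVP//B3LYP-D3(BJ)/def2-SVP in the gas phase on the exo path, 10.0 kcal/mol, and that on the endo path, 10.0 kcal/mol, are about the same.

One last look, on the level that gave the geometries. The barrier in electronic energy above the reactant at its lowest located minimum at B3LYP-D3(BJ)/def2-SVP in the gas phase on the exo path, 19.1 kcal/mol, and that on the endo path, 19.9 kcal/mol, are about the same.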